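`Br[C:3]#[N+:1][O-:4].COC[CH:7]=[CH2:9]`

Student: How high is the barrier of this cycloaddition, and how does the number depend on the level that is asked?

Tutor: Start with the ring in which the bonds change. At the saddle point the reacting atoms C3, N1, O4, C9 and C7 form a ring of five atoms. Three of them come from `Br[C:3]#[N+:1][O-:4]`, where C3 carries the bromine and O4 carries the formal negative charge. The other two are the alkene carbons of `COC[CH:7]=[CH2:9]`, and C7 is the one that bears the methoxymethyl group. C3-C7 forms and O4-C9 forms. C3-N1 drops to a double bond. C7-C9 drops to a single bond. What comes out is `COC[C@H:7]1[C:3](Br)=[N:1][O:4][CH2:9]1`, a ring in which C7 has become a stereocentre next to the carbon that holds the bromine.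

One convention has to be settled, then the energies can come: the level is B3LYP-D3(BJ)/def2-SVP in the gas phase and the energies are given in electronic energy, unless something else is named; a barrier is counted from the separated molecules. The saddle point and the minima on both sides were optimised there, and every other level is a single point on those structures. What does each level give for the climb, and what for the energy of the whole step?

Here are the barriers in turn: with the saddle point and the minima on both sides kept as optimised at B3LYP-D3(BJ)/def2-SVP, the barrier in electronic energy above the separated molecules in the gas phase comes to 5.9 kcal/mol at B3LYP-D3(BJ)/def2-SVP, 6.7 kcal/mol at PBE0-D3(BJ)/def2-SVP and 10.7 kcal/mol at ωB97M-V/def2-TZVP.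

Now the reaction energies. At the level of the geometries the step has a reaction energy of -52.1 kcal/mol in electronic energy between the separate, relaxed molecules of the two sides at B3LYP-D3(BJ)/def2-SVP in the gas phase. The next level yields a reaction energy of -58.4 kcal/mol in electronic energy between the separate, relaxed molecules of the two sides at PBE0-D3(BJ)/def2-SVP//B3LYP-D3(BJ)/def2-SVP in the gas phase. The third arrives at a reaction energy of -58.4 kcal/mol in electronic energy between the separate, relaxed molecules of the two sides at ωB97M-V/def2-TZVP//B3LYP-D3(BJ)/def2-SVP in the gas phase.

What remains are the shifts of the barrier against the level of the geometries, in the same order. For the second level, going from B3LYP-D3(BJ)/def2-SVP to PBE0-D3(BJ)/def2-SVP//B3LYP-D3(BJ)/def2-SVP, in electronic energy in the gas phase, moves the barrier, counted from the separated molecules, by 0.8 kcal/mol, which counts as about the same. For the third, going from B3LYP-D3(BJ)/def2-SVP to ωB97M-V/def2-TZVP//B3LYP-D3(BJ)/def2-SVP, in electronic energy in the gas phase, raises the barrier, counted from the separated molecules, by 4.8 kcal/mol.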